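The diazo ester `COC(=O)[C:1](C)=[N+:7]=[N-:9]` carries a methyl group and an ester group on its diazo carbon C1, and the terminal nitrogen N9 is joined to C1 through N7. Its partner in the cyano member is `[CH:4]#[C:6]C#N`, and in the chloro member it is `[CH:4]#[C:6]Cl`: in each, a terminal alkyne whose C4 bears hydrogen and whose C6 bears the group that varies. The cyano member runs as `COC(=O)[C:1](C)=[N+:7]=[N-:9].N#C[C:6]#[CH:4]>>COC(=O)[C@@:1]1(C)[N:7]=[N:9][C:6](C#N)=[CH:4]1`. Two bonds form, C1-C4 and N9-C6, while C1-N7 drops to a single bond and C4-C6 drops to a double bond. The product holds a five-membered ring of C1, N7, N9, C6 and C4. The varied group sits on C6, an atom that gains a bond in this step, and everything else is common to the two members.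

The forecaster reasoned that the diazo carbon would attack as a nucleophile. It reasoned that an electrophilic alkyne would speed the reaction. The forecaster thought that the cyano group would pull density strongly out of the alkyne. It thought that chlorine would withdraw inductively but give density back through its lone pairs. The forecaster judged that the chloro partner would be the poorer electrophile. The forecaster expected the cyano member to have the lower barrier, and it guessed a figure for the gap.

What follows is electronic energy at ωB97M-V/def2-TZVP on geometries from B3LYP-D3(BJ)/def2-SVP in the gas phase wherever nothing else is named, with each barrier counted from the separated molecules. The blind forecast that the cyano member would have the lower barrier holds: the barrier in electronic energy above the separated molecules at ωB97M-V/def2-TZVP//B3LYP-D3(BJ)/def2-SVP in the gas phase for the cyano member, 13.0 kcal/mol, is lower than that for the chloro member, 17.1 kcal/mol. Set side by side in the calculation, the barrier in electronic energy above the separated molecules at ωB97M-V/def2-TZVP//B3LYP-D3(BJ)/def2-SVP in the gas phase of the chloro member lies 4.1 kcal/mol above that of the cyano member. Concerning the size of that gap, the blind forecast of 5.0 kcal/mol for the gap by which the cyano member would lie below the other, both barriers taken in electronic energy above the separated molecules at ωB97M-V/def2-TZVP//B3LYP-D3(BJ)/def2-SVP in the gas phase, came out 0.9 kcal/mol too large, which counts as a hit. A second pair of barriers belongs here: the barrier in electronic energy above the separated molecules at B3LYP-D3(BJ)/def2-SVP in the gas phase for the chloro member, 14.0 kcal/mol, is higher than that for the cyano member, 9.8 kcal/mol.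

Next come the two transition states. The bond orders are of Wiberg's kind, in the IAO basis and the charges are IAO charges, at B3LYP-D3(BJ)/def2-SVP. In the calculation, the transition state is early in both members. The varied group stands on C6, the carbon of the forming bond N9-C6. At this atom, the charge on C6 at the transition state of the chloro member, -0.14 e, is more negative than that at the transition state of the cyano member, -0.11 e. At the other end of that bond, the charge on N9 at the transition state of the chloro member, -0.06 e, is more negative than that at the transition state of the cyano member, -0.03 e.

How do the two forming bonds stand against each other? In the optimised structures, at the transition state of the cyano member, C1-C4 is further along than N9-C6. On how evenly the bonds change, the synchronicity at the transition state of the cyano member, 0.70, is smaller than that at the transition state of the chloro member, 0.90. The two members are about the same in the mean share of their change in bond order that the two forming bonds have made and the charge on C1, all at the transition state. The step ends in the five-membered ring, and the reaction energy in electronic energy between the separate, relaxed molecules of the two sides at ωB97M-V/def2-TZVP//B3LYP-D3(BJ)/def2-SVP in the gas phase for the cyano member, -48.7 kcal/mol, is higher than that for the chloro member, -54.3 kcal/mol.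

One reacting atom remains, C4, the partner of C1 in the other forming bond. At this carbon, the charge on C4 at the transition state of the cyano member, -0.17 e, is more positive than that at the transition state of the chloro member, -0.25 e.

Does the charge on C4 at the transition state go along with the barrier here?

In this pair the lower barrier in electronic energy above the separated molecules at ωB97M-V/def2-TZVP//B3LYP-D3(BJ)/def2-SVP in the gas phase goes with the less negative charge on C4 at the transition state.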